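`[CH:3]#[N+:9][CH2-:6].C[C:2](C)=[CH2:5]`

Take the bonds C3-C2 and C6-C5 and find where they belong in the reaction as drawn: `[CH:3]#[N+:9][CH2-:6].C[C:2](C)=[CH2:5]>>C[C:2]1(C)[CH:3]=[N:9][CH2:6][CH2:5]1`. As drawn, from left to right, this step is a 1,3-dipolar cycloaddition of a nitrile ylide to an alkene.

What are the two molecules? On the left stands the ylide `[CH:3]#[N+:9][CH2-:6]`, a chain of three heavy atoms, C3, N9 and C6. C3 carries one hydrogen and is joined to N9 by a triple bond. N9 bears the formal positive charge and carries no hydrogen. C6 is a methylene end with the formal negative charge, joined to N9 by a single bond. Beside it stands the alkene `[CH2:5]=[C:2](C)C`. Its double bond is C2-C5: C2 carries two methyl groups, and C5 is a methylene end with two hydrogens. Look at what the ylide carries: C3 and C6 bear hydrogens and nothing else beyond their bonds to N9.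

Which atom finds which partner? Read the labels. C3, the ylide end with one hydrogen, bonds to C2, the alkene carbon with the two methyl groups. C6 bonds to C5, which joins the two methylene ends to each other. C3-C2 forms and C6-C5 forms: those are the two new bonds, each between two carbons.

What has to break? As drawn, no bond breaks outright. C2-C5 drops to a single bond, and the triple bond of the ylide is drawn as a double bond in the product.

And what do you get? The product `C[C:2]1(C)[CH:3]=[N:9][CH2:6][CH2:5]1` is a ring of five atoms, C2, C3, N9, C6 and C5. C3 now bears its hydrogen, a double bond to N9 and its new bond to C2. C5 and C6 are neighbouring methylene groups of the ring, and C2 carries its two methyl groups beside C3 and C5.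

B3LYP-D3(BJ)/def2-SVP, gas phase, for energies, geometries and harmonic frequencies alike; in this class two molecules meet at the saddle point, and both barriers count from the separated molecules. Added here is the change in zero-point energy, the energy that a molecule's vibrations keep even at absolute zero. 7.8 kcal/mol in electronic energy, 9.3 kcal/mol with zero-point energy: a correction of +1.5 kcal/mol. Four in five of 104 counted reactions of the class show a correction from +1.0 kcal/mol to +1.6 kcal/mol, median +1.4 kcal/mol. Among these reactions a correction of +1.4 kcal/mol brought the electronic barrier to the one with zero-point energy, within a margin of 0.4 kcal/mol, in at least four cases in five. Here: 9.2 kcal/mol by the sum, 9.3 kcal/mol by the calculation: 0.1 kcal/mol apart, inside the margin.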